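Study notes on one step, written so I can rebuild it later: `FC(F)(F)c1cccc([C:3]#[N+:6][O-:4])c1.C[C:7]#[C:5]Br>>C[c:7]1[o:4][n:6][c:3](-c2cccc(C(F)(F)F)c2)[c:5]1Br`.

The forecaster's first thought on seeing these structures was that closing the new five-membered ring should be strongly exergonic.

As drawn, from left to right, this step is a 1,3-dipolar cycloaddition of a nitrile oxide to an alkyne.

Partner A is `[O-:4][N+:6]#[C:3]c1cccc(C(F)(F)F)c1`, which bears C3, O4 and N6, and partner B is `C[C:7]#[C:5]Br`, which bears C5 and C7.

Reading the drawing before anything else. In partner A, C3 carries the aryl ring, and the trifluoromethyl group sits on that ring, meta to the point where C3 is attached. C3 is triply bonded to N6, and N6 is joined to O4. N6 has the formal plus charge and O4 the formal minus charge. In partner B the triple bond runs between C5 and C7. C5 bears the bromine and C7 bears the methyl group. In the product, C7, O4, N6, C3 and C5 make up a five-membered ring. The bromine is still on C5, the methyl group is still on C7, and the aryl ring is still on C3. C3 is now joined to C5 and O4 is now joined to C7, so two bonds form: C3-C5 and O4-C7.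

Now the reasoning from the structures alone. The forecaster mistook the carbon end of the dipole for the more nucleophilic end, which in a nitrile oxide is the oxygen. It expected the bromine-bearing carbon to be the more electrophilic partner. It expected C3-C5 to be the shorter of the two forming distances at the transition state for that reason. The forecaster reasoned that both forming bonds should still be long next to their final values. It also expected that the new ring would not yet be formed at that point. The forecaster concluded that the transition state should be early, because the step should be strongly exergonic. For the height, the forecaster argued that alkynes should be poorer partners than alkenes, and that conjugation with the aryl ring should stabilise the nitrile oxide. It guessed a figure for the free-energy barrier above the complex from those two points.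

What do I want from the calculation? How many stages the path has, where the saddle point sits, how far the two bonds have come, and how high the climb is.

Stages first. The path has a single stage.

Then the geometry. The optimised saddle point has C3-C5 at 2.28 Å at the transition state, and the forecast of 2.20 Å for C3-C5 is 0.08 Å shorter than the calculated value and counts as a hit. The oxygen side comes in with O4-C7 at 2.32 Å; the forecast of 2.55 Å for O4-C7 is 0.23 Å longer than the calculated value. For scale, the ring in the product has C3-C5 at 1.44 Å at the product end of the path and O4-C7 at 1.34 Å.

Lengths are one measure and bond orders are another. The bond orders are of Wiberg's kind, in the IAO basis and the charges are IAO charges, at B3LYP-D3(BJ)/def2-SVP. The two new contacts carry a bond order of 0.24 for C3-C5 at the transition state and a bond order of 0.19 for O4-C7. Within the two partners the calculation has a bond order of 1.42 for N6-O4, a bond order of 2.10 for C3-N6 and a bond order of 2.51 for C5-C7. Put as progress, C3-C5 stands at 20% of its change in bond order, and O4-C7 stands at 17% of its change in bond order. The two forming bonds have made 18% of their change in bond order on average. On the look of the saddle point, the blind forecast that the transition state would be early holds: the transition state is early.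

Now to energies, where energies are given in free energy (low modes after Grimme, 1 atm) at B3LYP-D3(BJ)/def2-TZVP//B3LYP-D3(BJ)/def2-SVP in the gas phase and a barrier is counted from the complex of the two partners, unless something else is named. For the frontier orbitals of the two molecules, partner A comes with the HOMO of partner A at -6.9 eV at B3LYP-D3(BJ)/def2-SVP and the LUMO of partner A at -2.0 eV at B3LYP-D3(BJ)/def2-SVP. Partner B comes with the HOMO of partner B at -6.9 eV at B3LYP-D3(BJ)/def2-SVP and the LUMO of partner B at 0.3 eV at B3LYP-D3(BJ)/def2-SVP. The gap from the HOMO of partner A to the LUMO of partner B at B3LYP-D3(BJ)/def2-SVP, 7.2 eV, is larger than the gap from the HOMO of partner B to the LUMO of partner A at B3LYP-D3(BJ)/def2-SVP, 4.9 eV.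

What does it cost to bend the partners into shape? At the transition state, the 16.5 kcal/mol of electronic energy to distort partner A, the 9.7 kcal/mol of electronic energy to distort partner B and the electronic interaction energy of -14.8 kcal/mol between them add up to the barrier of 11.4 kcal/mol in electronic energy above the separated molecules at B3LYP-D3(BJ)/def2-SVP in the gas phase.

Over the whole step the calculation has a reaction energy that comes to -67.2 kcal/mol between the minima at the two ends of the path, in free energy (low modes after Grimme, 1 atm) at B3LYP-D3(BJ)/def2-TZVP//B3LYP-D3(BJ)/def2-SVP in the gas phase.

That leaves the climb itself, and here the calculation gives a barrier of 20.3 kcal/mol above the complex of the two partners, in free energy (low modes after Grimme, 1 atm) at B3LYP-D3(BJ)/def2-TZVP//B3LYP-D3(BJ)/def2-SVP in the gas phase. The blind forecast of 14.5 kcal/mol for the barrier in free energy (low modes after Grimme, 1 atm) above the complex of the two partners at B3LYP-D3(BJ)/def2-TZVP//B3LYP-D3(BJ)/def2-SVP in the gas phase lies 5.8 kcal/mol under the calculated value. For steps of this kind the more reliable ωB97M-V/def2-TZVP puts the reaction energy about 10 kcal/mol lower than B3LYP-D3(BJ)/def2-TZVP does, which would make it about -77 kcal/mol in free energy for this step.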